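The question: along the path of `CC(C)[C:2]1=[CH:1][C@@H:8](C)[O:9][C:5](=O)[CH2:7]1>>CC(C)[C:2](/[CH:1]=[CH:8]\C)=[CH2:7].O=[C:5]=[O:9]`, which bonds change, in what sequence, where does the transition state lie and how high is the barrier?

The answer starts from the groups around the reacting atoms. C2 carries the isopropyl group and is doubly bonded to C1, which carries one hydrogen. C8 carries the methyl group and one hydrogen, is drawn with a defined configuration, and is bonded to C1 and to the ring oxygen O9. C5 is the carbonyl carbon of the lactone: it holds the carbonyl oxygen and is bonded to O9 and to C7. C7 is a methylene group between C5 and C2. The ring of the reactant has six atoms.

On the right of the arrow stand the diene `[CH2:7]=[C:2](/[CH:1]=[CH:8]\C)C(C)C` and carbon dioxide `O=[C:5]=[O:9]`. The diene keeps C7, C2, C1 and C8 as a chain of four carbons, with the isopropyl group still on C2 and the methyl group still on C8. C7 is now its methylene end. Carbon dioxide takes C5, O9 and the carbonyl oxygen. Reading the two sides against each other gives the bond changes. C7-C5 breaks and C8-O9 breaks. C7-C2 rises to a double bond, C1-C8 rises to a double bond, O9-C5 rises to a double bond and C2-C1 drops to a single bond.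

The step drawn here, read from left to right, is a retro-hetero-Diels-Alder loss of carbon dioxide from a 3,6-dihydro-2-pyranone to a diene.

From the structures alone, the forecaster reasoned that the ring would split through a single transition state with no intermediate. The two breaking bonds were expected to be unequal. The forecaster reasoned that C8-O9 would lengthen first, helped by incipient allylic delocalization and by the polar character of a carbon-oxygen bond whose oxygen was attached to a carbonyl. To the forecaster, C7-C5 would lag as a plain carbon-carbon bond with no comparable assistance, a partly mistaken premise, since that bond, though less polar, is allylic too. The forecaster judged that the reaction energy would be roughly balanced, and it reasoned that the transition state would then lie near the middle of the path. The barrier was expected to lie above those of typical pericyclic rearrangements but below simple bond homolysis.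

Now the path, from the reactant end onward. Unless something else is named, an energy here is an electronic energy at B3LYP-D3(BJ)/def2-SVP in the gas phase, and a barrier is counted from the minimum at the reactant end of the path. The bond orders are of Wiberg's kind, in the IAO basis. The things to look at throughout are the two breaking bonds and the energy beside them. The first place to look is near the reactant end of the stretch, at the lengths and orders of those two bonds. At 2% of the stretch of the path in which the bonds change the electronic energy at B3LYP-D3(BJ)/def2-SVP in the gas phase is 12.4 kcal/mol above the minimum at the reactant end of the path, with C7-C5 at 1.52 Å (bond order 0.94), C8-O9 at 1.62 Å (0.82).

Where does the transition state lie? The transition state comes at 55% of the stretch of the path in which the bonds change. The blind forecast that the transition state would be central holds: judged by how far the bond changes have come, the transition state is central.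

How high is it? The calculation gives a barrier in electronic energy above the minimum at the reactant end of the path at B3LYP-D3(BJ)/def2-SVP in the gas phase that comes to 40.8 kcal/mol. Beside that figure stands a barrier in electronic energy above the minimum at the reactant end of the path at ωB97M-V/def2-TZVP//B3LYP-D3(BJ)/def2-SVP in the gas phase that comes to 47.0 kcal/mol. As to the height, the blind forecast of 37.0 kcal/mol for the barrier in electronic energy above the minimum at the reactant end of the path at B3LYP-D3(BJ)/def2-SVP in the gas phase was 3.8 kcal/mol too low.

Do the two breaking bonds change together or one after the other? C8-O9 reaches half of its change at 38% of the stretch of the path in which the bonds change, and C7-C5 reaches half of its change at 65% of that stretch. The sequence: the blind forecast that C8-O9 would change before C7-C5 along the path holds: along the path C8-O9 changes before C7-C5. At the transition state itself, which of the two has come further? At the transition state, C8-O9 is further along than C7-C5.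

How many stages does the path have? The blind forecast that the path would run in one stage holds: along the path the bonds change in one stage.

Beyond the transition state, the same two bonds are the place to look again. At 75% of the stretch of the path in which the bonds change the electronic energy at B3LYP-D3(BJ)/def2-SVP in the gas phase is 34.6 kcal/mol above the minimum at the reactant end of the path, with C7-C5 at 2.00 Å (bond order 0.32), C8-O9 at 2.46 Å (0.06). The point at 75% of that stretch is not the path's end: its energy stands 32.6 kcal/mol above the minimum at the product end of the path. The step has a 2.0 kcal/mol reaction energy in electronic energy between the minima at the two ends of the path at B3LYP-D3(BJ)/def2-SVP in the gas phase.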